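`COC(=O)Oc1cc[c:8]([O:1][C:5](SC)=[S:9])cc1`

The bonds to be made and broken, C8-S9 and C8-O1, both stand at the ring carbon C8 in `COC(=O)Oc1cc[c:8]([O:1][C:5](SC)=[S:9])cc1>>COC(=O)Oc1cc[c:8]([S:9][C:5](SC)=[O:1])cc1`. The step drawn here, read from left to right, is a 1,3 shift of an aryl group from oxygen to sulfur in O-aryl thiono compounds. The reactant is a benzene ring with two oxygen substituents para to each other. One of these oxygen atoms belongs to a methyl carbonate group, whose carbonyl carbon also bears a methoxy group. The other is O1, the bridge between the ring carbon C8 and C5. C5 is a thiocarbonyl carbon with three partners: a double bond to S9, a single bond to O1 and a single bond to the sulfur of a methylthio group. C8 carries no hydrogen, and the two ring carbons beside it each carry one. The product is an isomer of the reactant, with sulfur in place of oxygen on the ring. On the product side, C8-S9 is the new bond, and C8-O1 is lost. S9 is the bridge between C8 and C5 in the product. O1 is a terminal carbonyl oxygen on C5, and O1-C5 rises to a double bond. C5-S9 drops to a single bond. The product's C5 is a carbonyl carbon flanked by two sulfur atoms, S9 and the sulfur of the methylthio group.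

Both levels are run on one set of geometries, from B3LYP-D3(BJ)/def2-SVP; a reaction energy is the difference between the reactant and the product, each at its lowest located minimum; the energies are electronic, in the gas phase. From M06-2X/def2-TZVP to ωB97M-V/def2-TZVP this step's reaction energy goes from -14.1 kcal/mol to -15.2 kcal/mol: a shift of -1.1 kcal/mol. Over 253 counted steps of this class, the median shift is -1.2 kcal/mol, with eight of ten between -1.5 kcal/mol and -1.1 kcal/mol; this step, one of those counted, lies at the upper end of that span. Given a further step of the class, take 1.2 kcal/mol off the value at M06-2X/def2-TZVP, and the result estimates that step's reaction energy at ωB97M-V/def2-TZVP, with a margin of 0.3 kcal/mol, that span's farthest reach from its median; what the margin covers is the shift's spread among the counted steps, not the error of either level. Applied to this step, the rule turns -14.1 kcal/mol into -15.3 kcal/mol (less 1.2 kcal/mol); the calculation at ωB97M-V/def2-TZVP has -15.2 kcal/mol, a gap of 0.1 kcal/mol, inside the margin; the rule aside, 1.1 kcal/mol separates the value at M06-2X/def2-TZVP from the value at ωB97M-V/def2-TZVP.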